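In `c1ccc([C:7]2=[CH:2]CCC[C@H:5]2[N:6]=[N+:9]=[N-:1])nc1>>c1ccc([C:7]2=[CH:5]CCC[C@@H:2]2[N:1]=[N+:9]=[N-:6])nc1`, the bond to be made is N1-C2 and the bond to be broken is N6-C5. The step drawn here, read from left to right, is a [3,3]-sigmatropic shift of an allylic azide (Winstein rearrangement). The two sides of this step are mirror images of one molecule, which a drawing without stereo marks does not show: the step is degenerate. The molecule on the left is a six-membered carbocycle with one double bond in the ring and three methylene groups in a row, and a pyridine ring and an azide group stand on neighbouring ring carbons. In this molecule, C7 carries the pyridine ring, joined through the pyridine carbon next to the ring nitrogen, and is double-bonded to C2, which bears one hydrogen. C5 bears one hydrogen and the azide group and is the stereocentre as drawn. Beyond C7, each of C2 and C5 has one methylene neighbour in the ring. The azide group is a chain of three nitrogen atoms: N6 stands on C5, N9 in the middle carries the formal positive charge, and N1 at the free end carries the formal negative charge. On the right, N1 is the nitrogen bonded to carbon, and N6 is the free end with the formal negative charge. C2 there bears one hydrogen and the azide group and is the stereocentre. C5-C7 rises to a double bond, and C7-C2 drops to a single bond. Read along the chain C2, C7, C5, N6, N9, N1, the two ends are the atoms joined by the new bond, and the broken bond lies in the middle. The energies are electronic, in the gas phase; the two levels differ in how the energy is computed, not in the structures: the geometries are those of B3LYP-D3(BJ)/def2-SVP; reaction energies are differences between the reactant and the product, each at its lowest located minimum. From B3LYP-D3(BJ)/def2-SVP to ωB97M-V/def2-TZVP this step's reaction energy goes from -0.1 kcal/mol to -0.5 kcal/mol; that is a shift of -0.4 kcal/mol. Over 108 counted steps of this class, the same change of level shifts the reaction energy by -1.6 kcal/mol in the median, by -2.5 kcal/mol to -0.5 kcal/mol in eight of ten; this step is not among those counted; it lies over that span. On a further step of the class, the reaction energy at ωB97M-V/def2-TZVP is estimated as the one at B3LYP-D3(BJ)/def2-SVP less 1.6 kcal/mol, with a margin of 1.1 kcal/mol (how far that span reaches from its median); what the margin covers is the shift's spread among the counted steps, not the error of either level. On this step: -0.1 kcal/mol less 1.6 kcal/mol gives -1.7 kcal/mol; at ωB97M-V/def2-TZVP the calculation gives -0.5 kcal/mol; the two values lie 1.2 kcal/mol apart, outside the margin.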